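I start with the drawing: `FC(F)(F)[C:5]1=[CH:2]CCC[C@H:4]1[N:8]=[N+:3]=[N-:6]>>FC(F)(F)[C:5]1=[CH:4]CCC[C@@H:2]1[N:6]=[N+:3]=[N-:8]`. The ring on the left has six carbons. C4 carries the azide group through N8. N3 is the central nitrogen of that group, and N6 is its terminal one. C4 is joined to C5. C5 carries the trifluoromethyl group and a double bond to C2. C2 carries one hydrogen, and so does C4. Three methylene groups link C2 back to C4 around the ring.

Now the right side. The azide group sits on C2, bound through N6. N8 is the terminal nitrogen there. The double bond joins C5 and C4. The trifluoromethyl group stays on C5. So N6-C2 forms and N8-C4 breaks. C4-C5 rises to a double bond, and C5-C2 drops to a single bond. I trace the chain N6, N3, N8, C4, C5, C2. It runs unbroken, and its two ends are the atoms that meet.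

The step drawn here, read from left to right, is a [3,3]-sigmatropic shift of an allylic azide (Winstein rearrangement). The two sides of this step are mirror images of one molecule, which a drawing without stereo marks does not show: the step is degenerate.

I have four questions, and I take them in this order. How high is the saddle point between these two ends? Does that height stay put when the same structures go to another level of theory? What does a solvent model do to it? What energy separates the two ends?

I fix the convention now: energies are given in electronic energy at ωB97M-V/def2-TZVP//B3LYP-D3(BJ)/def2-SVP in the gas phase, unless something else is named, and a barrier is counted from the reactant at its lowest located minimum. For this saddle point the calculation gives a barrier of 27.7 kcal/mol in electronic energy above the reactant at its lowest located minimum at ωB97M-V/def2-TZVP//B3LYP-D3(BJ)/def2-SVP in the gas phase.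

That is one quoted number for one saddle point. I keep the structures and change only the method.

Keeping the structures of the saddle point and of the minima on both sides as B3LYP-D3(BJ)/def2-SVP gave them, the barrier in electronic energy above the reactant at its lowest located minimum in the gas phase is 25.4 kcal/mol at B3LYP-D3(BJ)/def2-SVP, 22.6 kcal/mol at B3LYP-D3(BJ)/6-31G(d), 28.5 kcal/mol at PBE0-D3(BJ)/def2-SVP, 26.5 kcal/mol at PBE0-D3(BJ)/def2-TZVP and 27.7 kcal/mol at ωB97M-V/def2-TZVP.

I take the shifts one at a time, each measured from the level that produced the geometry. One shift comes from changing the basis set alone. Set against B3LYP-D3(BJ)/def2-SVP, B3LYP-D3(BJ)/6-31G(d)//B3LYP-D3(BJ)/def2-SVP lowers the barrier, counted from the reactant at its lowest located minimum, by 2.8 kcal/mol, both in electronic energy in the gas phase. Next I change the functional and keep the basis set. Set against B3LYP-D3(BJ)/def2-SVP, PBE0-D3(BJ)/def2-SVP//B3LYP-D3(BJ)/def2-SVP raises the barrier, counted from the reactant at its lowest located minimum, by 3.1 kcal/mol, both in electronic energy in the gas phase. Then I change both. Set against B3LYP-D3(BJ)/def2-SVP, PBE0-D3(BJ)/def2-TZVP//B3LYP-D3(BJ)/def2-SVP raises the barrier, counted from the reactant at its lowest located minimum, by 1.1 kcal/mol, both in electronic energy in the gas phase.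

The solvent comes last. I have two solvents and two continuum models for each. I start with the first solvent. Going from the gas phase to a conductor-like polarizable continuum model of acetonitrile at B3LYP-D3(BJ)/def2-SVP, in electronic energy, lowers the barrier, counted from the reactant at its lowest located minimum, by 1.6 kcal/mol. The second model comes next. Going from the gas phase to the SMD (solvation model based on density) continuum model of acetonitrile at B3LYP-D3(BJ)/def2-SVP, in electronic energy, lowers the barrier, counted from the reactant at its lowest located minimum, by 2.1 kcal/mol. I move to the other solvent and repeat the pair. Going from the gas phase to a conductor-like polarizable continuum model of toluene at B3LYP-D3(BJ)/def2-SVP, in electronic energy, moves the barrier, counted from the reactant at its lowest located minimum, by 0.8 kcal/mol, which counts as about the same. I finish the pair. Going from the gas phase to the SMD (solvation model based on density) continuum model of toluene at B3LYP-D3(BJ)/def2-SVP, in electronic energy, lowers the barrier, counted from the reactant at its lowest located minimum, by 1.1 kcal/mol.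

One question is left: where does the step lead?

The step shows a 0.0 kcal/mol reaction energy in electronic energy between the minima at the two ends of the path at B3LYP-D3(BJ)/def2-SVP in the gas phase.

The step has a 0.0 kcal/mol reaction energy in electronic energy between the minima at the two ends of the path at ωB97M-V/def2-TZVP//B3LYP-D3(BJ)/def2-SVP in the gas phase.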